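A: What the forecaster could see was the drawing, `CO[C:4](=O)[C@@:2]1(C)[CH:8]=[CH:9][C:6](COC(C)=O)=[CH:1]1>>CO[C:4](=O)[C@@H:8]1[C:2](C)=[CH:1][C:6](COC(C)=O)=[CH:9]1`, with the level and the medium named. It could see no number from the calculation: no energy, no length, no bond order, no charge.

B: Read the drawing for me. Which atom carries what on the left?

A: The left side has a five-membered carbon ring made of C2, C8, C9, C6 and C1. C2 is the saturated ring carbon. It bears a methyl group and the ester group, whose carbonyl carbon is C4. C8 and C9 are joined by a double bond, and so are C6 and C1. C6 bears the acetoxymethyl group.

B: And on the right?

A: C4 sits on C8, which keeps its hydrogen and is now the saturated ring carbon. C2 keeps its methyl group and has become an alkene carbon.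

B: Which bonds change, then?

A: C4-C8 forms and C4-C2 breaks. C2-C1 rises to a double bond, and so does C9-C6. C8-C9 drops to a single bond, and so does C6-C1.

A: The step drawn here, read from left to right, is a [1,5]-sigmatropic shift of an acyl group around a cyclopentadiene ring.

B: What did the forecaster make of the barrier?

A: The forecaster reasoned that a migrating carbon with a pi system on it would be the easiest kind to move. It reasoned that the carbonyl at C4 could accept electron density from the ring on the way across. It expected an ester group to have a lower barrier than a plain alkyl group.

B: And the two changing bonds at the transition state?

A: The forecaster pictured C4 bridging two adjacent ring carbons, so the two partial bonds should be close to equal. It expected C4-C8 to be marginally the longer one.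

B: And the position of the transition state along the path?

A: The forecaster judged that the energy gap between the two sides would be small, and it concluded that the transition state should be central.

B: Over to the calculation. On what footing do its energies stand?

A: The level is ωB97M-V/def2-TZVP//B3LYP-D3(BJ)/def2-SVP in the gas phase and the energies are given in electronic energy, unless something else is named; a barrier is counted from the reactant at its lowest located minimum. The path has a single stage.

B: How high is the barrier?

A: The calculation arrives at a barrier in electronic energy above the reactant at its lowest located minimum at ωB97M-V/def2-TZVP//B3LYP-D3(BJ)/def2-SVP in the gas phase that comes to 29.8 kcal/mol. The blind forecast of 26.0 kcal/mol for the barrier in electronic energy above the reactant at its lowest located minimum at ωB97M-V/def2-TZVP//B3LYP-D3(BJ)/def2-SVP in the gas phase was 3.8 kcal/mol too low.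

B: And the energy of the step as a whole?

A: For the two sides there is a reaction energy in electronic energy between the separate, relaxed molecules of the two sides at ωB97M-V/def2-TZVP//B3LYP-D3(BJ)/def2-SVP in the gas phase that comes to -3.2 kcal/mol.

B: Now the geometry, with the bond that breaks.

A: The path starts with C4-C2 at 1.53 Å at the reactant end of the path. The saddle point has C4-C2 at 1.89 Å at the transition state. The forecast of 2.12 Å for C4-C2 was 0.23 Å too long.

B: The forming bond?

A: The optimised saddle point shows C4-C8 at 1.88 Å. The forecast of 2.18 Å for C4-C8 was 0.30 Å too long. C4-C8 at the transition state, 1.88 Å, and C4-C2, 1.89 Å, are about the same. The path closes with C4-C8 at 1.52 Å at the product end of the path.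

B: How far have the bonds come at that point?

A: Bond orders are Wiberg bond orders in the IAO basis and charges are IAO charges, at B3LYP-D3(BJ)/def2-SVP. The transition state carries a C4-C8 bond order of 0.44 at the transition state and a C4-C2 bond order of 0.44. In the ring the same point has a C2-C1 bond order of 1.31 and a C9-C6 bond order of 1.39. Beside them stand a C8-C9 bond order of 1.36 and a C6-C1 bond order of 1.42. C4-C8 has made 45% of its change in bond order, and C4-C2 has made 53% of its change in bond order. The two forming and breaking bonds have made 49% of their change in bond order on average, with a synchronicity of 0.92 at the transition state.

B: And the position along the path?

A: The blind forecast that the transition state would be central holds: the transition state is central.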